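Read as drawn, the reactant `Fc1c(F)c(F)c([S@:3](=[O:9])[S:8][CH2:6]c2ccccc2)c(F)c1F` carries a pentafluorophenyl ring on S3. The same sulfur bears O9 and is joined to S8, S8 is joined to C6, and C6 carries a phenyl ring and H6. In `c1ccc([CH2:6][S:8][S@@:3](C2CCC2)=[O:9])cc1` a cyclobutyl ring stands on S3, and the benzyl side is drawn alike. The one change therefore sits directly on an atom that loses a bond. The reaction of the first member is drawn as `Fc1c(F)c(F)c([S@:3](=[O:9])[S:8][CH2:6]c2ccccc2)c(F)c1F>>Fc1c(F)c(F)c([S:3][OH:9])c(F)c1F.c1ccc([CH:6]=[S:8])cc1`. In both members H6-O9 forms, H6-C6 breaks and S8-S3 breaks, while C6-S8 rises to a double bond and S3-O9 drops to a single bond. The benzyl side leaves as `S=Cc1ccccc1`, and the side of S3 leaves as `OSc1c(F)c(F)c(F)c(F)c1F` or `OSC1CCC1`. At the transition state the reacting atoms form a ring of five atoms.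

The forecaster reasoned that fluorine withdrawal in the pentafluorophenyl ring would make O9 a poorer base and the hydrogen transfer harder. It expected the fragment leaving at S3 to carry a partial negative charge spread over S3 and O9. It reasoned that the electron-poor ring would stabilise that charge and weaken S8-S3 from the start. It reasoned that the cyclobutyl group would offer no such stabilisation and would keep S8-S3 stronger. It reasoned that the identical benzyl side would leave the difference to the side of S3. The forecaster concluded that stabilisation of the breaking bond would outweigh the poorer basicity of O9 and that the pentafluorophenyl member would have the lower barrier by a moderate margin.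

The setting, unless another is named: electronic energy, ωB97M-V/def2-TZVP//B3LYP-D3(BJ)/def2-SVP, the gas phase, with a barrier measured from the reactant at its lowest located minimum. The blind forecast that the pentafluorophenyl member would have the lower barrier does not hold: the barrier in electronic energy above the reactant at its lowest located minimum at ωB97M-V/def2-TZVP//B3LYP-D3(BJ)/def2-SVP in the gas phase for the pentafluorophenyl member, 28.3 kcal/mol, is higher than that for the cyclobutyl member, 26.3 kcal/mol. On the size of the gap, the blind forecast of 2.5 kcal/mol for the gap by which the pentafluorophenyl member would lie below the other, both barriers taken in electronic energy above the reactant at its lowest located minimum at ωB97M-V/def2-TZVP//B3LYP-D3(BJ)/def2-SVP in the gas phase, came out 4.5 kcal/mol too large. As one difference between the two members, the barrier in electronic energy above the reactant at its lowest located minimum at ωB97M-V/def2-TZVP//B3LYP-D3(BJ)/def2-SVP in the gas phase of the cyclobutyl member lies 2.0 kcal/mol below that of the pentafluorophenyl member.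

The two transition states come next. The bond orders are of Wiberg's kind, in the IAO basis, at B3LYP-D3(BJ)/def2-SVP. The inquiry begins at S3, where the group stands, with the bond to S8. Across the pair, the two members are about the same in the mean share of their change in bond order that the three forming and breaking bonds have made, the share of its change in bond order that S8-S3 has made and the synchronicity, all at the transition state. At the transition state of the pentafluorophenyl member, H6-O9 and S8-S3 are about equally far along.

O9 is the atom on S3 that receives H6. The share of its change in bond order that H6-O9 has made at the transition state of the cyclobutyl member, 53%, is larger than that at the transition state of the pentafluorophenyl member, 47%. C6 is the carbon that gives up H6. The share of its change in bond order that H6-C6 has made at the transition state of the cyclobutyl member, 56%, is larger than that at the transition state of the pentafluorophenyl member, 49%. Within each member, H6-C6 and H6-O9 are about equally far along at the transition state of the pentafluorophenyl member, and H6-C6 and H6-O9 are about equally far along at the transition state of the cyclobutyl member. Along the path, the transition state is central in both members.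

Where the step ends, the reaction energy in electronic energy between the separate, relaxed molecules of the two sides at ωB97M-V/def2-TZVP//B3LYP-D3(BJ)/def2-SVP in the gas phase for the pentafluorophenyl member, 15.5 kcal/mol, is lower than that for the cyclobutyl member, 19.3 kcal/mol. The pair can also be read at a second level: the barrier in electronic energy above the reactant at its lowest located minimum at B3LYP-D3(BJ)/def2-SVP in the gas phase for the pentafluorophenyl member, 17.5 kcal/mol, is higher than that for the cyclobutyl member, 15.0 kcal/mol.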